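Which bonds have to be made and which broken in `F[C:2]([CH:5]=[C:10]=[O:7])=[O:8].[CH:6]#[CH:3]>>F[c:2]1[cH:5][c:10](=[O:7])[cH:3][cH:6][o:8]1`? Two bonds form, O8-C6 and C10-C3, and each of them joins one molecule to the other. No bond breaks outright: every other change is a change of order, inside the chain of the one molecule or inside the triple bond of the other.

As drawn, from left to right, this step is a [4+2] cycloaddition of an alpha-oxoketene with an alkyne to a 4H-pyran-4-one.

What does each molecule bring to the step? The alpha-oxoketene `[O:7]=[C:10]=[CH:5][C:2](=[O:8])F` is an open chain. O8 is double-bonded to C2, C2 is single-bonded to C5, C5 is double-bonded to C10, and C10 is double-bonded to O7. The four atoms O8, C2, C5 and C10 are the part of this chain that ends up in the ring, with O8 and C10 as its two ends. The alkyne `[CH:6]#[CH:3]` is acetylene, two carbons, C6 and C3, joined by a triple bond.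

What stands on the reacting atoms? C2 bears a fluorine and stands next to O8, which carries nothing else. C5, between C2 and C10, bears one hydrogen. C10 bears no hydrogen; its one further neighbour is O7. C6 and C3 each bear one hydrogen, and the alkyne has no other group on it.

How do the drawn bonds change between the two ends? O8-C2 drops to a single bond. C2-C5 rises to a double bond. C5-C10 drops to a single bond. C6-C3, a triple bond in acetylene, is a double bond in the product. O7-C10 is drawn double on both sides.

What comes out? The product `[O:7]=[c:10]1[cH:3][cH:6][o:8][c:2](F)[cH:5]1` is one molecule with a ring of six members, running O8, C2, C5, C10, C3, C6 and back to O8. The fluorine stands on C2, beside the ring oxygen O8. O7 stands outside the ring as the carbonyl oxygen on C10, which has C5 and C3 as its ring neighbours. C5, C3 and C6 each keep their hydrogen.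

A bond's progress is the share made of its change in Wiberg bond order from end to end of the path; the energies, electronic, in the gas phase, at B3LYP-D3(BJ)/def2-SVP, count from the complex of the two partners. This step's barrier is 20.0 kcal/mol and its reaction energy -46.3 kcal/mol. The saddle point in numbers: O8-C6 2.21 Å (bond order 0.17) and C10-C3 2.04 Å (bond order 0.37).

At the saddle point the two forming bonds have come 25% of their way on the mean; its class, 244 steps computed alike, has a median of 24%, with eight of ten from 15% to 27%: this step lies inside that span. Of these steps the half with a reaction energy of -58.4 kcal/mol or under has its saddle points at a median of 23%, the other half at 25%: in this class the bonds have come less far at the saddle points of the more downhill steps; this step is of the less downhill half. Beside two other classes computed alike, from the most downhill on, each with its median reaction energy and the median of how far the bonds have come at its saddle points: this step's own class, 244 steps: -58.4 kcal/mol, 24%; 450 steps of the kind a 1,3-dipolar cycloaddition of a sulfine (a thiocarbonyl oxide) to an alkene: -32.0 kcal/mol, 37%; 624 steps of the kind a [1,5]-sigmatropic hydrogen shift: -1.7 kcal/mol, 49%.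

In 0 of every 100 steps of this step's class the bond that stands in O8-C6's place is further along at the saddle point than the one in C10-C3's, in 67 the other way round; in 33 the two are level or no call can be made; in this step C10-C3 is the further along. A next step of this step's class has 9 points to allow for around the class's median: eight of ten or more of its steps keep within that; less far the more downhill that next step is. At the more reliable ωB97M-V/def2-TZVP the median reaction energy for the 1,3-dipolar cycloaddition of a sulfine to an alkene would be about -28 kcal/mol in place of -32.0 kcal/mol.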